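`[H]/[N:8]=[C:7](/N)[N:3](O)[CH:6]=C`

Reading the drawing first. N3 carries a hydroxyl group and the vinyl group, which is bound through C6 and has a methylene end. C7 sits next to N3 and carries an amino group. N8 is doubly bound to C7 and bears one hydrogen. The reaction as drawn: `[H]/[N:8]=[C:7](/N)[N:3](O)[CH:6]=C>>C=[CH:6][NH:8]/[C:7](N)=[N:3]\O`. The vinyl group sits on N3 on the left and on N8 on the right. C6-N8 forms and N3-C6 breaks. N3-C7 rises to a double bond and C7-N8 drops to a single bond. At the transition state the reacting atoms form a ring of four atoms.

From the structures one would expect C6 to slide across the nitrogen-carbon-nitrogen unit and to be poorly bonded to both nitrogens on the way. The forecaster reasoned that the amino and hydroxyl groups would ease the cost only somewhat. It reasoned that a vinyl carbon would migrate poorly, and it expected the four-centre geometry to make the step costly. The forecaster argued that a bridged second minimum would be too unfavourable to exist, so it expected a single continuous path. The forecaster assumed that the two bonds would share C6 as their migrating atom; it expected them to change together, with neither leading. It concluded that the transition state should sit midway between the two isomers, which should be of comparable stability.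

Now the path itself. For the climb, what follows is electronic energy at B3LYP-D3(BJ)/def2-SVP in the gas phase wherever nothing else is named, with each barrier counted from the minimum at the reactant end of the path. By bond order is meant the Wiberg bond order in the IAO basis, by charge the IAO charge.

Where does the transition state lie? The transition state comes at 50% of the stretch of the path in which the bonds change. C6 stands between N3 and N8 here: 50% into the stretch of the path in which the bonds change, the electronic energy at B3LYP-D3(BJ)/def2-SVP in the gas phase stands at 90.5 kcal/mol above the minimum at the reactant end of the path; C6-N8 is 2.14 Å long (bond order 0.29), N3-C6 is 2.18 Å long (0.28). The blind forecast that the transition state would be central holds: the two forming and breaking bonds have made 50% of their change in bond order at the transition state, on average: by that measure (under 40% early, over 60% late) it is central; where it lies on the way, in per cent of the stretch, is another measure.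

For the height of that saddle point, the calculation has a barrier in electronic energy above the minimum at the reactant end of the path at ωB97M-V/def2-TZVP//B3LYP-D3(BJ)/def2-SVP in the gas phase that comes to 90.6 kcal/mol. Beside it stands a barrier in electronic energy above the minimum at the reactant end of the path at B3LYP-D3(BJ)/def2-SVP in the gas phase that comes to 90.5 kcal/mol. The blind forecast of 48.0 kcal/mol for the barrier in electronic energy above the minimum at the reactant end of the path at B3LYP-D3(BJ)/def2-SVP in the gas phase was 42.5 kcal/mol too low.

On the shape of the path, the blind forecast that the path would run in one stage holds: the path runs in one stage.

Do C6-N8 and N3-C6 change in step, or one after the other? The forecast that the two bonds would change together along the path does not hold: along the path C6-N8 lags behind N3-C6. N3-C6 reaches half of its change at 39% of the stretch of the path in which the bonds change, and C6-N8 reaches half of its change at 59% of that stretch.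

Back at C6-N8 and N3-C6, 97% into the stretch of the path in which the bonds change, the electronic energy at B3LYP-D3(BJ)/def2-SVP in the gas phase stands at 22.3 kcal/mol above the minimum at the reactant end of the path; C6-N8 is 1.49 Å long (bond order 1.00), N3-C6 is 2.60 Å long (0.02). The point at 97% of that stretch is not the path's end: its energy stands 29.7 kcal/mol above the minimum at the product end of the path. The step comes with a -7.4 kcal/mol reaction energy in electronic energy between the minima at the two ends of the path at B3LYP-D3(BJ)/def2-SVP in the gas phase. At this level the product minimum lies further below the reactant minimum than the forecast of comparable stability suggested.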